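On the left of `CCCC1([S@H+:3][SiH2-:5])CC1>>CCCC1([S:3][SiH3:5])CC1`, S3 carries a positive formal charge and three partners: H3, Si5 and a ring carbon. As drawn, from left to right, this step is a shift of a hydrogen from sulfur to silicon in the Lewis adduct of a silylene with a single thiol molecule, the second half of the insertion into the S-H bond, computed in the gas phase. The carbon bonded to sulfur belongs to a cyclopropane and also bears an unbranched propyl chain, and the other two ring carbons are methylene groups. Si5 bears two hydrogens and a negative formal charge, and no carbon is bonded to it. The two formal charges of the reactant cancel over the molecule. The product is a neutral sulfide, in which S3 has two partners, the ring carbon and Si5, and no hydrogen. Si5 holds three hydrogens there, the former H3 among them, and neither atom bears a formal charge. The new bond on the product side is Si5-H3; the bond that is gone is S3-H3. One set of geometries, optimised at B3LYP-D3(BJ)/def2-SVP, serves both levels; all energies are electronic energies in the gas phase; a reaction energy is the difference between the reactant and the product, each at its lowest located minimum. The reaction energy of this step is -43.6 kcal/mol at B3LYP-D3(BJ)/def2-SVP, -44.2 kcal/mol at ωB97M-V/def2-TZVP, a shift of -0.6 kcal/mol. In this class, with 141 steps counted, the median shift is -1.7 kcal/mol and eight of ten fall between -2.5 kcal/mol and -0.9 kcal/mol; this step, one of those counted, lies over that span. As to a further step of the class, its reaction energy at B3LYP-D3(BJ)/def2-SVP less 1.7 kcal/mol stands for the one at ωB97M-V/def2-TZVP, usually to within 0.8 kcal/mol, as far as that span reaches from the median; the margin is on the shift between the two levels alone, not on how accurate either level is. On this step: -43.6 kcal/mol less 1.7 kcal/mol gives -45.3 kcal/mol, where ωB97M-V/def2-TZVP gives -44.2 kcal/mol, 1.1 kcal/mol away, outside the margin; without the median shift the two values lie 0.6 kcal/mol apart: on this step the rule widens the gap.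

How often such an estimate holds was counted on some computed cases of the class; for further cases it may hold less often.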